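In the azide `C=CC[N:2]=[N+:3]=[N-:1]` the substituted nitrogen N2 carries an allyl group through a methylene carbon, N3 is the central nitrogen with the formal positive charge, and N1 is the free terminus with the formal negative charge. In the alkene `[CH2:5]=[CH:4]C(N)=O` the primary amide group sits on C4, while C5 is an unsubstituted methylene end. The labelled reaction is `C=CC[N:2]=[N+:3]=[N-:1].NC(=O)[CH:4]=[CH2:5]>>C=CC[N:2]1[N:3]=[N:1][CH2:5][C@@H:4]1C(N)=O`. Two bonds form, N2-C4 and N1-C5, and the reacting atoms form a ring of five atoms at the transition state, where the amide carbonyl group is s-trans to the reacting C4-C5 double bond. In the product `C=CCN1N=NC[C@@H]1C(N)=O` the amide-bearing carbon stands next to the allyl-bearing nitrogen.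

The forecaster reasoned that the linear azide must bend and that both partners must distort before bonding sets in. It reasoned that this cost would be eased by the amide group on the alkene and by a pairing of termini that it mistakenly thought should suit the frontier orbitals, which in fact favour joining the nucleophilic N2 to the electrophilic C5. For the reaction energy the forecaster argued that two new sigma bonds should outweigh two lost pi bonds, with some cost expected for the new ring.

A convention is needed at this point: the level is ωB97M-V/def2-TZVP//B3LYP-D3(BJ)/def2-SVP in the gas phase and the energies are given in electronic energy, unless something else is named; a barrier is counted from the separated molecules. At the saddle point the calculation finds a barrier of 18.6 kcal/mol in electronic energy above the separated molecules at ωB97M-V/def2-TZVP//B3LYP-D3(BJ)/def2-SVP in the gas phase. On the height of the climb: the blind forecast of 20.5 kcal/mol for the barrier in electronic energy above the separated molecules at ωB97M-V/def2-TZVP//B3LYP-D3(BJ)/def2-SVP in the gas phase was 1.9 kcal/mol too high, which counts as a hit. The product side comes out with a -32.7 kcal/mol reaction energy in electronic energy between the separate, relaxed molecules of the two sides at ωB97M-V/def2-TZVP//B3LYP-D3(BJ)/def2-SVP in the gas phase. The blind forecast of -29.0 kcal/mol for the reaction energy in electronic energy between the separate, relaxed molecules of the two sides at ωB97M-V/def2-TZVP//B3LYP-D3(BJ)/def2-SVP in the gas phase was 3.7 kcal/mol too high.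

The same saddle point can be quoted in further kinds of energy. As a start, going from electronic energy to electronic energy with zero-point energy at B3LYP-D3(BJ)/def2-SVP in the gas phase raises the barrier, counted from the separated molecules, by 1.2 kcal/mol. Next, going from electronic energy to enthalpy at B3LYP-D3(BJ)/def2-SVP in the gas phase moves the barrier, counted from the separated molecules, by 0.5 kcal/mol, which counts as about the same. The free energy of activation is the difference in free energy between the transition state and the chosen starting point, taken at a stated temperature and standard state. For this kind, going from electronic energy to free energy (harmonic, 1 atm) at B3LYP-D3(BJ)/def2-SVP in the gas phase raises the barrier, counted from the separated molecules, by 14.3 kcal/mol. With the other treatment of the low modes the result is a barrier of 33.4 kcal/mol in free energy (low modes after Grimme, 1 atm) above the separated molecules at ωB97M-V/def2-TZVP//B3LYP-D3(BJ)/def2-SVP in the gas phase. Changing the standard state of the harmonic value leaves a barrier of 31.1 kcal/mol in free energy (harmonic, 1 M) above the separated molecules at ωB97M-V/def2-TZVP//B3LYP-D3(BJ)/def2-SVP in the gas phase.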